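`[CH:6]#[N+:5][O-:2].FC(F)(F)[CH:9]=[O:8]`

The ring to keep in view has five reacting atoms, taken in this order round the ring: C6, N5, O2, C9 and O8. The step as drawn: `[CH:6]#[N+:5][O-:2].FC(F)(F)[CH:9]=[O:8]>>FC(F)(F)[C@@H:9]1[O:2][N:5]=[CH:6][O:8]1`. As drawn, from left to right, this step is a 1,3-dipolar cycloaddition of a nitrile oxide to a carbonyl group.

Take the two reactants one at a time. `[CH:6]#[N+:5][O-:2]` is a chain of three heavy atoms: C6 carries the one hydrogen and is joined to N5 by a triple bond, N5 bears the formal positive charge, and O2, singly bonded to N5, bears the formal negative charge. In `FC(F)(F)[CH:9]=[O:8]`, C9 carries a hydrogen and the trifluoromethyl group and is joined to O8 by a double bond. C6 and O2 are the two ends of the chain, and O8 and C9 are the two atoms of the double bond.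

Two bonds form, C6-O8 and O2-C9. The drawing pairs C6 with O8 and O2 with C9, so each new bond joins a carbon to an oxygen. On the right stands `FC(F)(F)[C@@H:9]1[O:2][N:5]=[CH:6][O:8]1`, a five-membered ring with no formal charges on it. Going round it from C9, the atoms are O2, N5, C6, O8 and back to C9. C6 keeps its hydrogen, and C9 keeps its hydrogen and its trifluoromethyl group. C6-N5 is drawn triple on the left and double on the right, and O8-C9 is drawn double on the left and single on the right. O2 and N5 stay joined on both sides of the arrow.

Two things stay open from the drawing: the place of the transition state on the path and its height.

Conventions for these notes: unless something else is named, an energy here is an electronic energy at B3LYP-D3(BJ)/def2-SVP in the gas phase, and a barrier is counted from the complex of the two partners. Also, charges are IAO charges and bond orders are Wiberg bond orders in the IAO basis.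

Watch the pair of new bonds, C6-O8 and O2-C9: at 4% of the stretch of the path in which the bonds change the electronic energy at B3LYP-D3(BJ)/def2-SVP in the gas phase is 6.4 kcal/mol above the complex of the two partners, with C6-O8 at 2.44 Å (bond order 0.05), O2-C9 at 2.34 Å (0.11).

Where does the transition state lie? The transition state lies at 42% of the stretch of the path in which the bonds change. Judged by how far the bond changes have come, the transition state is early.

How high is the barrier? The calculation finds a barrier of 15.2 kcal/mol in electronic energy above the complex of the two partners at B3LYP-D3(BJ)/def2-SVP in the gas phase. Beside it stands a barrier of 15.6 kcal/mol in electronic energy above the complex of the two partners at ωB97M-V/def2-TZVP//B3LYP-D3(BJ)/def2-SVP in the gas phase. The path runs in one stage.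

How do C6-O8 and O2-C9 stand toward the close of the stretch? At 99% of the stretch of the path in which the bonds change the electronic energy at B3LYP-D3(BJ)/def2-SVP in the gas phase is 25.5 kcal/mol below the complex of the two partners, with C6-O8 at 1.38 Å (bond order 1.01), O2-C9 at 1.52 Å (0.90). At 99% of that stretch the path is not yet at its end: the energy there lies 4.6 kcal/mol above the minimum at the product end of the path. The calculation gives a reaction energy in electronic energy between the minima at the two ends of the path at B3LYP-D3(BJ)/def2-SVP in the gas phase that comes to -30.1 kcal/mol. This step's reaction energy is better taken from ωB97M-V/def2-TZVP, which on the same geometries gives -38.1 kcal/mol.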